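In `c1ccc([C:1]([CH:5]=[C:9]=[O:8])=[O:3])cc1.[CH:6]#[CH:10]>>c1ccc(-[c:1]2[cH:5][c:9](=[O:8])[cH:10][cH:6][o:3]2)cc1` the bonds to be made are O3-C6 and C9-C10. The step drawn here, read from left to right, is a [4+2] cycloaddition of an alpha-oxoketene with an alkyne to a 4H-pyran-4-one. Nothing breaks outright: the other changes are changes of bond order between atoms that stay joined. The alpha-oxoketene `[O:8]=[C:9]=[CH:5][C:1](=[O:3])c1ccccc1` carries a phenyl group on C1, the carbonyl carbon that bears O3. C1 is joined to C5, a carbon with one hydrogen, and C5 is double-bonded to C9, the ketene carbon, which is double-bonded to O8. The alkyne `[CH:6]#[CH:10]` is acetylene itself: C6 and C10 are triple-bonded, and each has one hydrogen. O3 takes up C6, and C9 takes up C10. C1-O3 drops to a single bond, C1-C5 rises to a double bond, and C5-C9 drops to a single bond. C6-C10 ends as a double bond. The six-membered ring of the product `[O:8]=[c:9]1[cH:10][cH:6][o:3][c:1](-c2ccccc2)[cH:5]1` runs O3, C1, C5, C9, C10, C6 and back to O3. The phenyl group stands on C1, next to the ring oxygen, and O8 is the carbonyl oxygen on C9, the ring atom opposite O3. The geometries are those optimised in the gas phase, and a solvent model enters by single-point energies on them; a barrier is counted from the separated molecules; every barrier here is an electronic energy at B3LYP-D3(BJ)/def2-SVP. The barrier of this step is 14.7 kcal/mol in the gas phase, 17.9 kcal/mol in a conductor-like polarizable continuum model of acetonitrile: the change of medium shifts the barrier by +3.2 kcal/mol. Looking at all 277 counted steps of this class, the same change of medium shifts the barrier by +2.6 kcal/mol in the median, and by +1.4 kcal/mol to +3.3 kcal/mol in eight of ten; this step, itself counted, lies within that span. Turning to a further step of this class, the class's rule gives that step's barrier in the conductor-like model of acetonitrile as the one in the gas phase plus 2.6 kcal/mol; the margin that goes with the estimate is 1.2 kcal/mol, the farthest that the span runs from its median; the margin speaks of the shift alone and leaves open whether the continuum model is right. Carried out on this step, the rule gives 14.7 kcal/mol plus 2.6 kcal/mol, that is 17.3 kcal/mol; computed in the conductor-like model of acetonitrile, the barrier is 17.9 kcal/mol; the gap, 0.6 kcal/mol, lies inside the margin; had nothing been added, 3.2 kcal/mol would lie between the two. With the geometries unchanged, a better level, ωB97M-V/def2-TZVP, gives this step a gas-phase barrier of 22.7 kcal/mol.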